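A: The forecaster could see the structures, the bonds that change, the level and the medium, and it saw no number of the calculation. Its whole starting point is this: `C[C:5](=O)[O:7]/[CH:1]=[N:3]/c1ccc([N+](=O)[O-])cc1>>C[C:5](=O)[N:3](c1ccc([N+](=O)[O-])cc1)[CH:1]=[O:7]`.

B: Read it for me, atom by atom.

A: On the left, C5 is the acetyl carbon and it is bonded to O7. O7 is bonded to C1, and C1 carries a double bond to N3, which bears the nitrophenyl ring. On the right, C5 is bonded to N3, and C1 carries a double bond to O7. So N3-C5 forms, O7-C5 breaks, C1-N3 drops to a single bond and C1-O7 rises to a double bond.

A: The step drawn here, read from left to right, is a Mumm rearrangement.

B: What path did the forecaster draw from that?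

A: The forecaster pictured the acetyl group walking across the unit of N3, C1 and O7. It expected a ring built from N3, C5, O7 and C1 at the transition state.

B: And the height of that climb?

A: The forecaster reasoned that the nitrophenyl group would drain electron density from N3 and make it a poorer nucleophile. It expected that to push the barrier up. It thought the good electrophile at C5 and the new carbonyl at O7 would pay back part of the cost. The forecaster concluded that the ring should keep the barrier up even on a downhill step.

B: And the shape of the transition state?

A: The forecaster argued that such a ring would force the forming and breaking distances to be similar. It guessed a length for each of the two bonds, and it expected a central transition state.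

B: Then to the calculation. What does the acetyl carbon have to each partner?

A: The acetyl carbon starts from an O7-C5 distance of 1.41 Å at the reactant end of the path and ends with an N3-C5 distance of 1.43 Å at the product end of the path. The optimised structure between them has an N3-C5 distance of 1.96 Å at the transition state. The forecast of 1.85 Å for N3-C5 was 0.11 Å too short, which counts as a hit.

B: And the bond on its way out?

A: That same structure has an O7-C5 distance of 1.85 Å. The forecast of 1.78 Å for O7-C5 was 0.07 Å too short, which counts as a hit.

B: How high is the climb between those geometries?

A: Barriers are counted from the minimum at the reactant end of the path; unless something else is named they are given in electronic energy, in the gas phase, at ωB97M-V/def2-TZVP//B3LYP-D3(BJ)/def2-SVP. The overall step comes with a reaction energy in electronic energy between the minima at the two ends of the path at ωB97M-V/def2-TZVP//B3LYP-D3(BJ)/def2-SVP in the gas phase that comes to -13.3 kcal/mol.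

B: And the barrier itself, across the levels?

A: With the saddle point and the minima on both sides kept as optimised at B3LYP-D3(BJ)/def2-SVP, the barrier in electronic energy above the minimum at the reactant end of the path in the gas phase comes to 18.3 kcal/mol at B3LYP-D3(BJ)/def2-SVP, 19.0 kcal/mol at B3LYP/6-31G(d), 22.4 kcal/mol at M06-2X/6-311+G(d,p), 20.2 kcal/mol at ωB97X-D/6-311+G(d,p) and 20.6 kcal/mol at ωB97M-V/def2-TZVP. The blind forecast of 32.0 kcal/mol for the barrier in electronic energy above the minimum at the reactant end of the path at ωB97M-V/def2-TZVP//B3LYP-D3(BJ)/def2-SVP in the gas phase was 11.4 kcal/mol too high.

B: Now the bonds. How far have they come?

A: The charges are IAO charges and the bond orders are of Wiberg's kind, in the IAO basis, at B3LYP-D3(BJ)/def2-SVP. The pair at C5 carries a bond order of 0.38 for N3-C5 at the transition state and a bond order of 0.41 for O7-C5. Around C1, the calculation has a bond order of 1.41 for C1-O7 and a bond order of 1.48 for C1-N3.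

B: And the charges on the atoms at the migrating group?

A: The oxygen runs from O7 with a charge of -0.31 e at the reactant end of the path to O7 with a charge of -0.41 e at the transition state. The acetyl carbon runs from C5 with a charge of 0.54 e at the reactant end of the path to C5 with a charge of 0.51 e at the transition state.

B: Put the two main bonds on one scale for me.

A: N3-C5 has covered 36% of the way to its product bond order, and O7-C5 has covered 56% of the way to its product bond order. On average the two forming and breaking bonds stand at 46% of their change in bond order, with a synchronicity of 0.78 at the transition state. The blind forecast that the transition state would be central holds: this is a central transition state.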